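Look first at what the forecaster could see: the structures, the bonds that change, the level, the medium and the question asked. What it could not see was any number from the calculation. You have the same starting point, so here is the reaction as drawn: `C[C:2](C)(/[CH:5]=[CH:8]/c1c(F)c(F)c(F)c(F)c1F)[O:4][C:9]#[N:3]>>C[C:2](C)=[CH:5][C@H:8](c1c(F)c(F)c(F)c(F)c1F)[N:3]=[C:9]=[O:4]`.

Read the left side with me. C2 carries two methyl groups and O4, and O4 is bonded to C9, the carbon of the cyano group that ends in N3. C2 is also joined to C5, C5 is double-bonded to C8, and C8 bears the pentafluorophenyl ring. Now the right side: N3 sits on C8, and O4 is no longer bonded to C2. So N3-C8 forms and O4-C2 breaks. C2-C5 rises to a double bond, C5-C8 drops to a single bond, C9-O4 rises to a double bond, and N3-C9 drops from a triple to a double bond. The reacting atoms form a ring of six atoms at the transition state.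

The step drawn here, read from left to right, is a [3,3]-sigmatropic rearrangement of an allylic cyanate or thiocyanate to an isocyanate or isothiocyanate.

What can you reason from the structures alone? The forecaster reasoned that the two methyl groups on C2 should stabilise positive charge there and weaken the bond to oxygen. It expected that the pentafluorophenyl ring on C8 would not hinder the step much. The forecaster judged that the barrier should be on the low side. And the lengths? The forecaster pictured a loose and dissociative transition state. O4-C2 should be long, and N3-C8 should be longer still. What about the position of the transition state on the path? The forecaster reasoned that the product should be much more stable and that bond formation should lag, and it concluded that the transition state would lie early.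

Now turn to the calculation. The level is PBE0-D3(BJ)/def2-TZVP//B3LYP-D3(BJ)/def2-SVP in the gas phase, the energies are given in free energy (harmonic, 1 M) and a barrier is counted from the minimum at the reactant end of the path, unless something else is named. The step as a whole has a reaction energy of -24.1 kcal/mol between the minima at the two ends of the path, in free energy (harmonic, 1 M) at PBE0-D3(BJ)/def2-TZVP//B3LYP-D3(BJ)/def2-SVP in the gas phase. How high is the pass? The climb comes out as a barrier of 11.0 kcal/mol above the minimum at the reactant end of the path, in free energy (harmonic, 1 M) at PBE0-D3(BJ)/def2-TZVP//B3LYP-D3(BJ)/def2-SVP in the gas phase. The blind forecast of 22.0 kcal/mol for the barrier in free energy (harmonic, 1 M) above the minimum at the reactant end of the path at PBE0-D3(BJ)/def2-TZVP//B3LYP-D3(BJ)/def2-SVP in the gas phase came out 11.0 kcal/mol too high.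

What motion crosses the pass? The saddle point carries a single imaginary frequency of 160i cm-1. In that mode, O4-C2 makes up 66% of the stretching of the two forming and breaking bonds in the imaginary mode, and N3-C8 makes up 34% of the stretching of the two forming and breaking bonds in the imaginary mode.

Take the breaking bond now. The path starts with O4-C2 measuring 1.51 Å at the reactant end of the path and passes through O4-C2 measuring 2.17 Å at the transition state. The forecast of 2.05 Å for O4-C2 came out 0.12 Å too short, which counts as a hit.

The forming bond comes next. The path ends with N3-C8 measuring 1.45 Å at the product end of the path, and the optimised saddle point has N3-C8 measuring 2.56 Å at the transition state. The forecast of 2.25 Å for N3-C8 came out 0.31 Å too short.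

How far has each bond come? You need one convention for that: charges are IAO charges and bond orders are Wiberg bond orders in the IAO basis, at B3LYP-D3(BJ)/def2-SVP. The two bonds that form and break appear as O4-C2 with a bond order of 0.24 at the transition state and N3-C8 with a bond order of 0.13. Along the carbon chain you find C2-C5 with a bond order of 1.35 and C5-C8 with a bond order of 1.52. Around C9 the calculation has C9-O4 with a bond order of 1.53 and N3-C9 with a bond order of 2.38. Put as progress, O4-C2 has made 70% of its change in bond order, and N3-C8 has made 13% of its change in bond order. On average the two forming and breaking bonds stand at 42% of their change in bond order. The blind forecast that the transition state would be early does not hold: the transition state is central.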